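Start with what hangs on the atoms that will react. In `Cl[C:6]#[N+:8][N-:2]c1ccccc1` the chain runs C6, N8, N2: a chlorine sits on C6, a phenyl ring sits on N2, and N8 has no group of its own. As drawn, C6 and N8 share a triple bond, N8 carries the plus charge and N2 the minus charge. In `C[C:4]#[C:5]c1ccoc1` the triple bond lies between C4 and C5, a methyl group sits on C4, and a furan ring sits on C5, joined through a ring carbon that has no bond to the ring oxygen. Written out, the change is `Cl[C:6]#[N+:8][N-:2]c1ccccc1.C[C:4]#[C:5]c1ccoc1>>C[c:4]1[n:2](-c2ccccc2)[n:8][c:6](Cl)[c:5]1-c1ccoc1`.

As drawn, from left to right, this step is a 1,3-dipolar cycloaddition of a nitrile imine to an alkyne.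

Two bonds form: C6-C5 and N2-C4. The two ends of the alkyne carry different groups, and the drawing pairs them in one way: the methyl-bearing C4 bonds to the phenyl-bearing N2, and the furan-bearing C5 bonds to the chlorine-bearing C6. The new bonds close a ring of five atoms, C4, N2, N8, C6 and C5, with N8 and N2 bonded to each other inside it. In the product `C[c:4]1[n:2](-c2ccccc2)[n:8][c:6](Cl)[c:5]1-c1ccoc1` this ring is a pyrazole. Drawn with alternating bonds, it has a double bond at C6-N8 where the left side has a triple one, and a double bond at C5-C4 where the left side has a triple one as well. Both formal charges are gone on the right: N2 has three neighbours, namely C4, N8 and the phenyl carbon, and N8 has two, with neither atom charged.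

All barriers rest on electronic energies from B3LYP-D3(BJ)/def2-SVP; the structures are the gas-phase ones throughout, and a solvent model is laid on them in single-point calculations; as its zero a barrier has the separated molecules. For this step the calculation gives a barrier of 2.6 kcal/mol in the gas phase and of 4.4 kcal/mol in a conductor-like polarizable continuum model of acetonitrile: the change of medium shifts the barrier by +1.8 kcal/mol. In the class as counted, 341 steps, this change of medium moves the barrier by +2.1 kcal/mol in the median; +1.3 kcal/mol to +3.1 kcal/mol covers eight of ten steps; this step is one of the counted; it lies within that span. As for a further step of this class, the class's rule gives that step's barrier in the conductor-like model of acetonitrile as the one in the gas phase plus 2.1 kcal/mol; the margin on that is 1.0 kcal/mol, the span's greatest distance from the median; that margin is on the change of medium alone. This step's barrier by the rule is 2.6 kcal/mol plus 2.1 kcal/mol, which is 4.7 kcal/mol; in the conductor-like model of acetonitrile the calculation finds 4.4 kcal/mol, so that 0.3 kcal/mol lies between the two, inside the margin; without the 2.1 kcal/mol of the rule the gap is 1.8 kcal/mol.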